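I start with what is drawn. The reactant is `C=C/C(N)=C(\N)C(=O)O`, with labels `C=C/[C:3](N)=[C:1](/[C:6](=O)O)[NH2:8]`. C1 carries the amino nitrogen N8 and the carboxyl carbon C6. C3 is joined to C1 by a double bond as drawn. C3 carries a second amino group and a vinyl group. The product is `C=C[C:3](N)([C-:1]=[NH2+:8])[C:6](=O)O`. There C3 has four single bonds: to the vinyl group, to its amino group, to C6 and to C1. C1 is drawn with a negative charge and N8 with a positive one.

Now the bonds. C6-C3 forms. C6-C1 breaks. The carboxyl group moves from one carbon to its neighbour. C1, C3 and C6 are the reacting atoms, so the transition state holds a ring of three atoms.

What would one expect from the structures alone? The forecaster reasoned that this shift runs a familiar easy collapse backwards. It reasoned that the step should therefore cost the gap between the two structures plus a further intrinsic part. The forecaster thought the nitrogen on C1 would ease that cost. It expected the product to lie high, so the transition state should look like the product. The forecaster pictured one bridged saddle, where the old bond would stretch as the new one shortens. It expected no intermediate and no hidden second event. It expected neither bond change to run clearly in front of the other.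

I commit to walking the path. I need conventions for that. On energies: unless something else is named, an energy here is an electronic energy at B3LYP-D3(BJ)/def2-SVP in the gas phase, and a barrier is counted from the minimum at the reactant end of the path. On bonds: bond orders are Wiberg bond orders in the IAO basis.

I look at the carboxyl carbon near the start of the stretch and ask where it stands between its two partners. The calculation gives this answer: at 24% of the stretch of the path in which the bonds change the electronic energy at B3LYP-D3(BJ)/def2-SVP in the gas phase is 47.4 kcal/mol above the minimum at the reactant end of the path, with C6-C3 at 2.04 Å (bond order 0.16), C6-C1 at 1.52 Å (0.97).

Next question: how high is the top? The calculation puts a 65.2 kcal/mol barrier in electronic energy above the minimum at the reactant end of the path at B3LYP-D3(BJ)/def2-SVP in the gas phase on this step. A second treatment on the same geometries gives a 60.9 kcal/mol barrier in electronic energy above the minimum at the reactant end of the path at ωB97M-V/def2-TZVP//B3LYP-D3(BJ)/def2-SVP in the gas phase. On the height: the blind forecast of 60.0 kcal/mol for the barrier in electronic energy above the minimum at the reactant end of the path at B3LYP-D3(BJ)/def2-SVP in the gas phase came out 5.2 kcal/mol too low.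

Where is that top along the stretch? According to the calculation, the transition state comes at 62% of the stretch of the path in which the bonds change. I check the two bonds there, and C6-C3 and C6-C1 are about equally far along at the transition state. On the position: the blind forecast that the transition state would be late does not hold: judged by how far the bond changes have come, the transition state is central.

Now the sequence of the two bonds. I ask where each one passes its midpoint. By the calculation, C6-C3 reaches half of its change at 56% of the stretch of the path in which the bonds change, and C6-C1 reaches half of its change at 58% of that stretch. On the sequence: the blind forecast that the two bonds would change together along the path is left without a verdict here.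

I move to the product end and look again at C6 and its two partners. The calculation finds that at 98% of the stretch of the path in which the bonds change the electronic energy at B3LYP-D3(BJ)/def2-SVP in the gas phase is 53.1 kcal/mol above the minimum at the reactant end of the path, with C6-C3 at 1.58 Å (bond order 0.84), C6-C1 at 2.18 Å (0.07).

One question is left, the shape of the whole path. On that: the blind forecast that the path would run in one stage holds: the path runs in one stage.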